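I start with what is drawn. The starting structure is `C/[CH:6]=[C:3](\O)[C:5](=O)[CH:8]=O`. C6 carries a methyl group and one hydrogen. C3 carries the hydroxyl group and is doubly bonded to C6. C5 is a ketone carbon, joined to C3 on one side and to the formyl carbon C8 on the other. The four reacting atoms therefore make a chain, C6, C3, C5, C8.

Now the fork. On path 1 the formyl group moves. C5-C8 breaks and C8-C6 forms. C3-C6 drops to a single bond and C5-C3 rises to a double bond. I write the whole step as `C/[CH:6]=[C:3](\O)[C:5](=O)[CH:8]=O>>C[CH:6]([CH:8]=O)[C:3](O)=[C:5]=O`. The product `CC(C=O)C(O)=C=O` keeps an open chain.

On path 2 the same bond C5-C8 breaks. Here C5-C6 forms and C3-C8 forms. C3-C6 drops to a single bond. The product is `C[C@@H:6]1[C:5](=O)[C@@:3]1(O)[CH:8]=O`, with a ring of three carbons, C6, C5 and C3. The hydroxyl group and the formyl group now share C3. In both paths the reacting atoms form a ring of four atoms at the transition state.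

What would one say from the structures alone? The forecaster reasoned that a formyl shift through a four-centre arrangement should be costly. It thought that the hydroxyl group and the ketone oxygen would steady the bridging arrangement. The forecaster judged that the open-chain product would carry no special penalty. For the other path, the forecaster reasoned that four carbons would have to change partners at once in a tight cluster. It expected the small ring with its ketone to weigh on the saddle point already. The forecaster expected that path 1 would have the lower barrier, and that the margin would be a clear one.

I need energies now. The convention, said once: energies are given in electronic energy at ωB97M-V/def2-TZVP//B3LYP-D3(BJ)/def2-SVP in the gas phase, unless something else is named, and a barrier is counted from the minimum at the reactant end of the path. On the ranking, the blind forecast that path 1 would have the lower barrier holds: the barrier in electronic energy above the minimum at the reactant end of the path at ωB97M-V/def2-TZVP//B3LYP-D3(BJ)/def2-SVP in the gas phase on path 2, 77.4 kcal/mol, is higher than that on path 1, 66.1 kcal/mol. Of the two, path 1 is favoured over path 2, of the paths computed. I note the distance between them: the barrier in electronic energy above the minimum at the reactant end of the path at ωB97M-V/def2-TZVP//B3LYP-D3(BJ)/def2-SVP in the gas phase of path 2 lies 11.3 kcal/mol above that of path 1. The blind forecast of 12.0 kcal/mol for the gap by which path 1 would lie below the other, both barriers taken in electronic energy above the minimum at the reactant end of the path at ωB97M-V/def2-TZVP//B3LYP-D3(BJ)/def2-SVP in the gas phase, came out 0.7 kcal/mol too large, which counts as a hit.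

Next I ask where each path ends. In the calculation, the reaction energy in electronic energy between the minima at the two ends of the path at ωB97M-V/def2-TZVP//B3LYP-D3(BJ)/def2-SVP in the gas phase on path 1, 11.5 kcal/mol, is lower than that on path 2, 20.1 kcal/mol.

Then I look inside the saddle points. One more convention: bond orders are Wiberg bond orders in the IAO basis, at B3LYP-D3(BJ)/def2-SVP. I take path 1 and go bond by bond. There C8-C6 stands at 65% of its change in bond order at the transition state of path 1, and C5-C8 stands at 31% of its change in bond order. As for the sequence, C8-C6 is further along than C5-C8 at the transition state of path 1.

I turn to path 2 and its three bonds. The computed saddle point says that C5-C6 stands at 71% of its change in bond order at the transition state of path 2, C3-C8 stands at 23% of its change in bond order, and C5-C8 stands at 47% of its change in bond order. For the two new bonds, at the transition state of path 2, C3-C8 is less advanced than C5-C6. For ring closure against cleavage, at the transition state of path 2, C5-C8 is less advanced than C5-C6.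

How far along does each saddle point sit? By the averaged progress, the transition state is central in both paths. My last question is how evenly the bonds change, and the synchronicity at the transition state of path 2, 0.74, is larger than that at the transition state of path 1, 0.65.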